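The bonds that have to be made and broken are read from the reaction as drawn: `COC(=O)[C:7](C#N)=[N+:2]=[N-:3].CC[C:4](C)=[S:5]>>CC[C@:4]1(C)[N:3]=[N:2][C@@:7](C#N)(C(=O)OC)[S:5]1`. The step drawn here, read from left to right, is a 1,3-dipolar cycloaddition of a diazo compound to a thiocarbonyl group. Two bonds form, C7-S5 and N3-C4, and no bond breaks outright. C7-N2 drops to a single bond, and S5-C4 drops to a single bond. In the diazo compound, C7 bears a cyano group and a methyl ester group and is doubly bonded to N2, which carries a formal positive charge; the terminal atom N3 carries a formal negative charge. In the thiocarbonyl compound, C4 bears a methyl group and an ethyl group and is doubly bonded to S5. The product holds a five-membered ring of the atoms C4, N3, N2, C7 and S5, and it is drawn with no formal charge on N2 or N3. In the product, C4 carries a methyl group, an ethyl group, N3 and S5, while C7 carries a cyano group, a methyl ester group, N2 and S5. Each of these two carbons is a stereocentre, and the product is drawn with a defined configuration at both. A barrier is counted from the separated molecules; no structure was relaxed in a solvent model: each such model acts on the gas-phase geometries as they are; the barriers told here are electronic energies, all at B3LYP-D3(BJ)/def2-SVP. For this step a barrier of 7.8 kcal/mol in the gas phase stands beside one of 9.7 kcal/mol in a conductor-like polarizable continuum model of toluene; the shift with the change of medium is +1.9 kcal/mol. Across the 46 steps counted in this class, the median shift of the barrier is +0.9 kcal/mol; eight of ten lie between +0.4 kcal/mol and +1.4 kcal/mol; this step is one of the counted; it lies above that span. Turning to a further step of this class, the class's rule gives that step's barrier in the conductor-like model of toluene as the one in the gas phase plus 0.9 kcal/mol, the margin being 0.5 kcal/mol, the span's greatest distance from the median; the margin speaks of the shift alone and leaves open whether the continuum model is right; at 0.5 kcal/mol the margin is over half of the median's 0.9 kcal/mol: the rule says which way the barrier shifts rather than how far. On the present step 7.8 kcal/mol plus 0.9 kcal/mol comes out at 8.7 kcal/mol; the calculation in the conductor-like model of toluene gives 9.7 kcal/mol; the two lie 1.0 kcal/mol apart, outside the margin; with nothing added the gap would be 1.9 kcal/mol.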